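A forecaster who sees only two structures would look at the six-membered lactone ring of the larger one. It would ask which ring carbons should reach the triple bond of the smaller one. The reaction as drawn is `O=c1o[cH:2][cH:4][c:3](C(F)(F)F)[cH:6]1.FC(F)(F)[C:8]#[CH:1]>>O=C1O[C@H:2]2[CH:4]=[C:3](C(F)(F)F)[C@@H:6]1[C:8](C(F)(F)F)=[CH:1]2`. As drawn, from left to right, this step is a Diels-Alder reaction of a 2-pyrone with an alkyne. Partner A is `O=c1[cH:6][c:3](C(F)(F)F)[cH:4][cH:2]o1`, which bears C2, C3, C4 and C6, and partner B is `[CH:1]#[C:8]C(F)(F)F`, which bears C1 and C8.

The drawing settles several things. C2 is the ring carbon bonded to the ring oxygen, and C6 is the ring carbon next to the carbonyl. C3 carries a trifluoromethyl group, and so does C8, while C1 is the alkyne carbon bearing hydrogen. The new bonds are C6-C8 and C2-C1. In the product a lactone bridge spans a new six-membered carbon ring. C3-C4 is drawn double there, while C6-C3 and C4-C2 are drawn single. C8-C1 is a triple bond in partner B and a double bond in the product.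

The forecaster reasoned that using this conjugated ring as a diene should cost delocalization energy. It expected that cost to lift the barrier above that of a simple open-chain diene. The forecaster argued that the reaction would depend on donation from one partner to the other. It reasoned that a trifluoromethyl group on each partner would make both electron-poor, and that this should be a mismatched pairing. Such a pairing should need more than the parent lactone with an unsubstituted alkyne. The forecaster added the entropy cost of bringing two molecules together and concluded with one figure for the barrier in free energy.

For the two forming bonds, the forecaster reasoned that the ring oxygen would push density toward C6. It expected the trifluoromethyl group on the alkyne to make C1 the more electrophilic alkyne carbon. The forecaster judged that the given pairing would not line up nucleophilic with electrophilic centres, and that neither bond should run far ahead. It expected C2-C1 to be slightly shorter than C6-C8 because the oxygen-bearing carbon would be pushed toward the electron-poor alkyne carbon. The forecaster reasoned that the height of the barrier and a product not strongly downhill would place the transition state in the middle of the path.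

Now the calculation. For all that comes, the level is ωB97M-V/def2-TZVP//B3LYP-D3(BJ)/def2-SVP in the gas phase and the energies are given in free energy (low modes after Grimme, 1 atm), unless something else is named; a barrier is counted from the separated molecules. One measure of the climb is a barrier of 15.2 kcal/mol in electronic energy above the separated molecules at B3LYP-D3(BJ)/def2-SVP in the gas phase. The other measure comes to a barrier of 34.1 kcal/mol in free energy (low modes after Grimme, 1 atm) above the separated molecules at ωB97M-V/def2-TZVP//B3LYP-D3(BJ)/def2-SVP in the gas phase. The blind forecast of 37.0 kcal/mol for the barrier in free energy (low modes after Grimme, 1 atm) above the separated molecules at ωB97M-V/def2-TZVP//B3LYP-D3(BJ)/def2-SVP in the gas phase was 2.9 kcal/mol too high.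

What does each partner pay at the saddle point? Here the electronic distortion energy of partner A at B3LYP-D3(BJ)/def2-SVP in the gas phase, 17.4 kcal/mol, is larger than that of partner B, 12.9 kcal/mol. Against those costs stands an electronic interaction energy of -15.0 kcal/mol between the two distorted partners at the transition state at B3LYP-D3(BJ)/def2-SVP in the gas phase. The frontier orbitals come next, and across the two partners the gap from the HOMO of partner B to the LUMO of partner A at B3LYP-D3(BJ)/def2-SVP, 6.4 eV, is smaller than the gap from the HOMO of partner A to the LUMO of partner B at B3LYP-D3(BJ)/def2-SVP, 6.9 eV.

The flow of charge can be followed as well. The charges are IAO charges and the bond orders are of Wiberg's kind, in the IAO basis, at B3LYP-D3(BJ)/def2-SVP. Partner A has given up 0.06 e of charge at the transition state, and partner B has taken up 0.06 e of charge at the transition state. At the alkyne carbon bearing hydrogen the calculation has a charge of -0.12 e on C1 at the reactant end of the path, then a charge of -0.17 e on C1 at the transition state. At the ring carbon next to the carbonyl the corresponding entries are a charge of -0.20 e on C6 at the reactant end of the path, then a charge of -0.18 e on C6 at the transition state.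

The geometry of the saddle point is the next question. The optimised structure has C6-C8 at 2.24 Å. The forecast of 2.32 Å for C6-C8 was 0.08 Å too long, which counts as a hit. The other new bond stands at C2-C1 at 2.26 Å. The forecast of 2.20 Å for C2-C1 was 0.06 Å too short, which counts as a hit. For scale, the finished molecule has C6-C8 at 1.52 Å at the product end of the path and C2-C1 at 1.52 Å.

How far have the bonds come by the saddle point? The two new links carry C6-C8 with a bond order of 0.31 at the transition state and C2-C1 with a bond order of 0.31. Within the ring the computed structure has C3-C4 with a bond order of 1.40, C6-C3 with a bond order of 1.39 and C4-C2 with a bond order of 1.39. Between the alkyne carbons stands C8-C1 with a bond order of 2.48. The path runs in one stage, and along the path C2-C1 and C6-C8 change together. The two forming bonds have made 31% of their change in bond order on average at the transition state. The blind forecast that the transition state would be central does not hold: this is an early transition state.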